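Take the two molecules as drawn. `O=[C:3]=[CH:2]F` is a ketene: its carbon C2 carries a fluorine and a hydrogen, and its neighbour C3 carries the doubly bonded ketene oxygen. `CCC[CH:1]=[O:6]` is an aldehyde: its carbonyl carbon C1 carries a hydrogen and a straight propyl chain, and O6 is its carbonyl oxygen.

Which bonds must change on the way to `CCC[C@@H:1]1[O:6][C:3](=O)[C@H:2]1F`? C2-C1 forms, and C3-O6 forms. Each new bond joins one atom of the ketene to one atom of the aldehyde. C2-C3 drops to a single bond, and C1-O6 drops to a single bond. The bonds to fluorine and to the ketene oxygen stay as drawn, and so does the propyl chain. The product as drawn holds a four-membered ring, with the fluorine and the propyl chain on neighbouring ring carbons.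

Where was the saddle point of this step found? It and the minima on both sides were optimised at B3LYP-D3(BJ)/def2-SVP, and every other level below is a single point on those geometries. Two questions stay open: how far does the barrier differ from level to level, and how high is it at each?

Take the differences in turn. For the energies, what follows is electronic energy at B3LYP-D3(BJ)/def2-SVP in the gas phase wherever nothing else is named, with each barrier counted from the separated molecules. Two further levels stand beside the geometry's own: one differs from it by the dispersion term, the other by the basis set.

What does the dispersion term do to this barrier? At B3LYP-D3(BJ)/def2-SVP, in electronic energy, the D3(BJ) dispersion term lowers the barrier, counted from the separated molecules, by 4.1 kcal/mol.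

And what does the change of basis set do, on the same geometries? Set against B3LYP-D3(BJ)/def2-SVP, B3LYP-D3(BJ)/def2-TZVP//B3LYP-D3(BJ)/def2-SVP raises the barrier, counted from the separated molecules, by 1.5 kcal/mol, both in electronic energy in the gas phase.

How high, then, is the barrier of this step at each of the three levels? On the geometries optimised at B3LYP-D3(BJ)/def2-SVP, the saddle point's and those of the minima on both sides, the barrier in electronic energy above the separated molecules in the gas phase comes to 8.3 kcal/mol at B3LYP-D3(BJ)/def2-SVP, 12.5 kcal/mol at B3LYP/def2-SVP and 9.8 kcal/mol at B3LYP-D3(BJ)/def2-TZVP.

Now the reaction energies, from the two separate molecules to the four-membered ring, in the same order of levels. The calculation arrives at a -43.8 kcal/mol reaction energy in electronic energy between the separate, relaxed molecules of the two sides at B3LYP-D3(BJ)/def2-SVP in the gas phase. Next comes a -40.0 kcal/mol reaction energy in electronic energy between the separate, relaxed molecules of the two sides at B3LYP/def2-SVP//B3LYP-D3(BJ)/def2-SVP in the gas phase. The third entry is a -38.7 kcal/mol reaction energy in electronic energy between the separate, relaxed molecules of the two sides at B3LYP-D3(BJ)/def2-TZVP//B3LYP-D3(BJ)/def2-SVP in the gas phase.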